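Bonds to make and break, that is where I start, and here is the step: `Br[c:2]1o[cH:8][cH:7][cH:5]1.O=C1C=CC(=O)[CH:3]=[C:9]1Br>>O=C1C=CC(=O)[C@@H:3]2[C@:2]3(Br)O[C@@H:8]([CH:7]=[CH:5]3)[C@:9]12Br`. Two bonds form: C2-C3 and C8-C9. I find no bond that breaks outright. In the five-membered ring, C2 and C8 both sit on the ring oxygen, and C2 carries a bromine. In the six-membered ring, C3 and C9 share a double bond, and C9 carries the second bromine. C3-C9 drops to a single bond. C2-C5 and C7-C8 each drop to a single bond. C5-C7 rises to a double bond. The step drawn here, read from left to right, is a Diels-Alder reaction. At the saddle point the reacting atoms form a ring of six atoms, and the arrangement is exo.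

Now the geometry. The saddle point and the minima on both sides were optimised at B3LYP-D3(BJ)/def2-SVP in gas phase. Every other level here is a single point on those geometries. Two things are open. How high is the barrier? How far does the number differ from level to level?

I fix the terms for the energies: what follows is electronic energy at B3LYP-D3(BJ)/def2-SVP in the gas phase, with each barrier counted from the separated molecules, wherever nothing else is named. The calculation gives a barrier of 14.9 kcal/mol at B3LYP-D3(BJ)/def2-SVP in the gas phase, in electronic energy, above the separated molecules. For the step as a whole, I note a -6.7 kcal/mol reaction energy at B3LYP-D3(BJ)/def2-SVP in the gas phase, in electronic energy, between the separate, relaxed molecules of the two sides.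

I take the other levels one by one. What does the next one make of the climb? On those geometries I get a barrier of 15.3 kcal/mol at M06-2X/6-31G(d)//B3LYP-D3(BJ)/def2-SVP in the gas phase, in electronic energy, above the separated molecules. The step comes out with a -11.9 kcal/mol reaction energy at M06-2X/6-31G(d)//B3LYP-D3(BJ)/def2-SVP in the gas phase, in electronic energy, between the separate, relaxed molecules of the two sides. Against the geometry's own level, in electronic energy in the gas phase, the change from B3LYP-D3(BJ)/def2-SVP to M06-2X/6-31G(d)//B3LYP-D3(BJ)/def2-SVP moves the barrier, counted from the separated molecules, by 0.4 kcal/mol: the two values count as about the same.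

Two levels share a name and differ in basis set. I begin with the first of them. Here the saddle point lies at a barrier of 11.1 kcal/mol at PBE0-D3(BJ)/def2-SVP//B3LYP-D3(BJ)/def2-SVP in the gas phase, in electronic energy, above the separated molecules. The step carries a -14.8 kcal/mol reaction energy at PBE0-D3(BJ)/def2-SVP//B3LYP-D3(BJ)/def2-SVP in the gas phase, in electronic energy, between the separate, relaxed molecules of the two sides. As for the shift, in electronic energy in the gas phase, the change from B3LYP-D3(BJ)/def2-SVP to PBE0-D3(BJ)/def2-SVP//B3LYP-D3(BJ)/def2-SVP lowers the barrier, counted from the separated molecules, by 3.8 kcal/mol.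

On to the second of the pair. On the same geometries the climb comes to a barrier of 15.1 kcal/mol at PBE0-D3(BJ)/def2-TZVP//B3LYP-D3(BJ)/def2-SVP in the gas phase, in electronic energy, above the separated molecules. Beside it stands a -10.5 kcal/mol reaction energy at PBE0-D3(BJ)/def2-TZVP//B3LYP-D3(BJ)/def2-SVP in the gas phase, in electronic energy, between the separate, relaxed molecules of the two sides. Measured from the starting level, in electronic energy in the gas phase, the change from B3LYP-D3(BJ)/def2-SVP to PBE0-D3(BJ)/def2-TZVP//B3LYP-D3(BJ)/def2-SVP moves the barrier, counted from the separated molecules, by 0.2 kcal/mol: the two values count as about the same.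

One level is left. What is its number for the climb? It is a barrier of 22.2 kcal/mol at ωB97X-D/def2-TZVP//B3LYP-D3(BJ)/def2-SVP in the gas phase, in electronic energy, above the separated molecules. For the step I write down a -6.4 kcal/mol reaction energy at ωB97X-D/def2-TZVP//B3LYP-D3(BJ)/def2-SVP in the gas phase, in electronic energy, between the separate, relaxed molecules of the two sides. The shift closes my list: in electronic energy in the gas phase, the change from B3LYP-D3(BJ)/def2-SVP to ωB97X-D/def2-TZVP//B3LYP-D3(BJ)/def2-SVP raises the barrier, counted from the separated molecules, by 7.3 kcal/mol.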